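Question: what barrier does the addition of `[CH2:10]=[C:3](C)C(F)(F)F` to `C[c:2]1[n:7][n:6][cH:11][n:9][n:4]1` have, and how far does the number differ from level to level?

Two bonds have to be made, C2-C10 and C11-C3, and no bond comes apart entirely. In the six-membered ring of `C[c:2]1[n:7][n:6][cH:11][n:9][n:4]1`, C2 carries the methyl group and C11 carries a hydrogen. In `[CH2:10]=[C:3](C)C(F)(F)F`, C3 carries a methyl group and the trifluoromethyl group, and C10 is the methylene end. C10-C3 drops to a single bond. Within the ring, C2-N4, C2-N7, N9-C11 and N6-C11 drop to single bonds, while N4-N9 and N7-N6 rise to double bonds. In the product `C[C@@:3]1(C(F)(F)F)[CH2:10][C@:2]2(C)[N:7]=[N:6][C@H:11]1[N:9]=[N:4]2`, C2 and C11 are bridgeheads linked by three bridges of two atoms each.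

The saddle point of this step and the minima on both sides were optimised at B3LYP-D3(BJ)/def2-SVP; every other level enters as a single point on those structures. How high is the barrier at the level of the geometry? What do the other levels give on these structures? How large is each shift?

Barriers are counted from the separated molecules; unless something else is named they are given in electronic energy, in the gas phase, at B3LYP-D3(BJ)/def2-SVP. The calculation gives a barrier of 12.0 kcal/mol in electronic energy above the separated molecules at B3LYP-D3(BJ)/def2-SVP in the gas phase. The single-point series opens with a barrier of 21.9 kcal/mol in electronic energy above the separated molecules at B3LYP/6-31G(d)//B3LYP-D3(BJ)/def2-SVP in the gas phase. Next stands a barrier of 22.8 kcal/mol in electronic energy above the separated molecules at B3LYP/def2-SVP//B3LYP-D3(BJ)/def2-SVP in the gas phase. The third single point yields a barrier of 12.8 kcal/mol in electronic energy above the separated molecules at PBE0-D3(BJ)/def2-TZVP//B3LYP-D3(BJ)/def2-SVP in the gas phase. The fourth brings a barrier of 14.9 kcal/mol in electronic energy above the separated molecules at ωB97X-D/def2-SVP//B3LYP-D3(BJ)/def2-SVP in the gas phase. The fifth brings a barrier of 19.5 kcal/mol in electronic energy above the separated molecules at ωB97X-D/def2-TZVP//B3LYP-D3(BJ)/def2-SVP in the gas phase.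

Now the two sides of the step: how far apart do reactants and product lie? The computed value to start from is a reaction energy of -20.4 kcal/mol in electronic energy between the separate, relaxed molecules of the two sides at B3LYP-D3(BJ)/def2-SVP in the gas phase. The series of single points opens with a reaction energy of -11.6 kcal/mol in electronic energy between the separate, relaxed molecules of the two sides at B3LYP/6-31G(d)//B3LYP-D3(BJ)/def2-SVP in the gas phase. Next stands a reaction energy of -10.0 kcal/mol in electronic energy between the separate, relaxed molecules of the two sides at B3LYP/def2-SVP//B3LYP-D3(BJ)/def2-SVP in the gas phase. The third single point yields a reaction energy of -24.4 kcal/mol in electronic energy between the separate, relaxed molecules of the two sides at PBE0-D3(BJ)/def2-TZVP//B3LYP-D3(BJ)/def2-SVP in the gas phase. The fourth brings a reaction energy of -25.5 kcal/mol in electronic energy between the separate, relaxed molecules of the two sides at ωB97X-D/def2-SVP//B3LYP-D3(BJ)/def2-SVP in the gas phase. The fifth brings a reaction energy of -19.6 kcal/mol in electronic energy between the separate, relaxed molecules of the two sides at ωB97X-D/def2-TZVP//B3LYP-D3(BJ)/def2-SVP in the gas phase.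

There remain the shifts of the barrier, taken in the same order of levels. For the first single point, going from B3LYP-D3(BJ)/def2-SVP to B3LYP/6-31G(d)//B3LYP-D3(BJ)/def2-SVP, in electronic energy in the gas phase, raises the barrier, counted from the separated molecules, by 9.9 kcal/mol. For the second, going from B3LYP-D3(BJ)/def2-SVP to B3LYP/def2-SVP//B3LYP-D3(BJ)/def2-SVP, in electronic energy in the gas phase, raises the barrier, counted from the separated molecules, by 10.8 kcal/mol. For the third, going from B3LYP-D3(BJ)/def2-SVP to PBE0-D3(BJ)/def2-TZVP//B3LYP-D3(BJ)/def2-SVP, in electronic energy in the gas phase, moves the barrier, counted from the separated molecules, by 0.9 kcal/mol, which counts as about the same. For the fourth, going from B3LYP-D3(BJ)/def2-SVP to ωB97X-D/def2-SVP//B3LYP-D3(BJ)/def2-SVP, in electronic energy in the gas phase, raises the barrier, counted from the separated molecules, by 2.9 kcal/mol. For the fifth, going from B3LYP-D3(BJ)/def2-SVP to ωB97X-D/def2-TZVP//B3LYP-D3(BJ)/def2-SVP, in electronic energy in the gas phase, raises the barrier, counted from the separated molecules, by 7.6 kcal/mol.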